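In `COc1cccc([C:7](=O)[O:1]/[CH:4]=[CH:5]\[CH:3]=[N:6]\C)c1>>COc1cccc([C:7](=O)[N:6](C)/[CH:3]=[CH:5]\[CH:4]=[O:1])c1`, one bond has to be made, N6-C7, and one has to be broken, O1-C7. The step drawn here, read from left to right, is a 1,5-shift of an acyl group from oxygen to nitrogen. The reactant is an ester of a benzoic acid. Its acyl carbon C7 carries a doubly bonded oxygen and a six-membered benzene ring, and that ring bears a methoxy group meta to C7. The single-bonded ester oxygen O1 is attached to C4, a vinylic carbon with one hydrogen. C4 is joined by a double bond to C5, which bears one hydrogen, and C5 is joined by a single bond to C3, which also bears one hydrogen. C3 is doubly bonded to N6, an imine nitrogen that bears a methyl group. As drawn, O1 and C3 stand cis across C5-C4, and the methyl group stands trans to C5 across N6-C3. The atoms O1, C4, C5, C3 and N6 form a chain of five atoms with oxygen at one end and nitrogen at the other, and C7 is attached at the oxygen end. Four bonds of this chain change their order in the same step. C3-C5 rises to a double bond, and C4-O1 rises to a double bond. N6-C3 drops to a single bond, and C5-C4 drops to a single bond. C7 keeps its doubly bonded oxygen and its benzene ring. The product `COc1cccc([C:7](=O)[N:6](C)/[CH:3]=[CH:5]\[CH:4]=[O:1])c1` is an amide at N6, which now bears C7, the methyl group and C3, and C4 is an aldehyde carbon with O1 as its carbonyl oxygen. Gas phase, electronic energies, barriers from the reactant at its lowest located minimum; the geometries come from B3LYP-D3(BJ)/def2-SVP. Between B3LYP-D3(BJ)/def2-SVP and B3LYP-D3(BJ)/def2-TZVP this step's barrier moves by +1.0 kcal/mol: from 12.9 kcal/mol to 13.9 kcal/mol. That move has a median of +1.7 kcal/mol in its class (64 steps computed alike) and runs from +0.7 kcal/mol to +2.5 kcal/mol in eight of ten: this step lies inside that span. What to allow for on a next step of this class computed alike: 1.0 kcal/mol around the barrier at B3LYP-D3(BJ)/def2-SVP with the class's median added, as in eight of ten or more of these steps. This step's own sum, 14.6 kcal/mol, misses its barrier at B3LYP-D3(BJ)/def2-TZVP by 0.7 kcal/mol: within the allowance.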